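The bonds to be made and broken are read from the labels of `CC(C)C[C@H:9]([CH:3]=[CH2:8])[O:1][C:7](C)=[NH:2]>>CC(C)C/[CH:9]=[CH:3]/[CH2:8][NH:2][C:7](C)=[O:1]`: N2-C8 forms and O1-C9 breaks. The step drawn here, read from left to right, is a [3,3]-sigmatropic rearrangement of an allylic imidate to an amide (the Overman type). In the drawn reactant, C7 carries a double bond to N2 and a single bond to O1, C3 and C8 are the two carbons of a terminal alkene, and C9 bears O1 and the branched alkyl chain. In the same step, C7-O1 rises to a double bond, N2-C7 drops to a single bond, C9-C3 rises to a double bond and C3-C8 drops to a single bond. The atoms N2, C7, O1, C9, C3 and C8 make up an open chain in the reactant, with N2 and C8 at its two ends. At the saddle point these reacting atoms form a ring of six atoms, a chair.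

How high does that saddle point lie above the reactant, what reaction energy belongs to the step, and how far do these numbers differ from one level to another? The saddle point and the minima on both sides were optimised at B3LYP-D3(BJ)/def2-SVP, and every other level named below is a single point on those geometries. The level is B3LYP-D3(BJ)/def2-SVP in the gas phase, the energies are given in electronic energy and a barrier is counted from the reactant at its lowest located minimum, unless something else is named. The calculation arrives at a barrier of 35.4 kcal/mol in electronic energy above the reactant at its lowest located minimum at B3LYP-D3(BJ)/def2-SVP in the gas phase. Reactant and product are separated by a reaction energy that comes to -18.7 kcal/mol in electronic energy between the reactant and the product, each at its lowest located minimum at B3LYP-D3(BJ)/def2-SVP in the gas phase.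

Among the single points, ωB97X-D/def2-SVP comes first, with the same basis set as the geometry's own level. It yields a barrier of 41.8 kcal/mol in electronic energy above the reactant at its lowest located minimum at ωB97X-D/def2-SVP//B3LYP-D3(BJ)/def2-SVP in the gas phase. The minima on both sides give a reaction energy that comes to -19.8 kcal/mol in electronic energy between the reactant and the product, each at its lowest located minimum at ωB97X-D/def2-SVP//B3LYP-D3(BJ)/def2-SVP in the gas phase. In electronic energy in the gas phase, the change from B3LYP-D3(BJ)/def2-SVP to ωB97X-D/def2-SVP//B3LYP-D3(BJ)/def2-SVP raises the barrier, counted from the reactant at its lowest located minimum, by 6.4 kcal/mol.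

Next stands ωB97M-V/def2-TZVP, which changes both the functional and the basis set. Its single points give a barrier of 40.4 kcal/mol in electronic energy above the reactant at its lowest located minimum at ωB97M-V/def2-TZVP//B3LYP-D3(BJ)/def2-SVP in the gas phase. For the two minima the result is a reaction energy that comes to -15.9 kcal/mol in electronic energy between the reactant and the product, each at its lowest located minimum at ωB97M-V/def2-TZVP//B3LYP-D3(BJ)/def2-SVP in the gas phase. In electronic energy in the gas phase, the change from B3LYP-D3(BJ)/def2-SVP to ωB97M-V/def2-TZVP//B3LYP-D3(BJ)/def2-SVP raises the barrier, counted from the reactant at its lowest located minimum, by 5.0 kcal/mol.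

The remaining single points, with another functional and another basis set again, reach a barrier of 41.5 kcal/mol in electronic energy above the reactant at its lowest located minimum at M06-2X/6-311+G(d,p)//B3LYP-D3(BJ)/def2-SVP in the gas phase. The single points on the two minima yield a reaction energy that comes to -16.1 kcal/mol in electronic energy between the reactant and the product, each at its lowest located minimum at M06-2X/6-311+G(d,p)//B3LYP-D3(BJ)/def2-SVP in the gas phase. In electronic energy in the gas phase, the change from B3LYP-D3(BJ)/def2-SVP to M06-2X/6-311+G(d,p)//B3LYP-D3(BJ)/def2-SVP raises the barrier, counted from the reactant at its lowest located minimum, by 6.1 kcal/mol.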